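`[CH:5]#[N+:6][NH-:1].C[Si](C)(C)[C:2](C)=[CH2:3]`

Start with what hangs on the reacting atoms. C2 carries a trimethylsilyl group and a methyl group, and its double bond runs to C3, a bare methylene end with two hydrogens. On the other molecule, C5 carries one hydrogen, N1 carries one hydrogen, and N6 in the middle carries neither a hydrogen nor any other group. That partner has no substituent beyond those two hydrogens. The step as drawn: `[CH:5]#[N+:6][NH-:1].C[Si](C)(C)[C:2](C)=[CH2:3]>>C[Si](C)(C)[C@@:2]1(C)[CH:5]=[N:6][NH:1][CH2:3]1`. The step drawn here, read from left to right, is a 1,3-dipolar cycloaddition of a nitrile imine to an alkene.

The three-atom partner is an open chain of C5, N6 and N1, with C5-N6 drawn as a triple bond and N6-N1 drawn as a single bond. Its formal charges are plus on N6 and minus on N1. The alkene is neutral: a propene skeleton with the trimethylsilyl group on its middle carbon, C2. Two bonds form, C5-C2 and N1-C3. The carbon end of the chain meets the substituted alkene carbon, and the nitrogen end meets the methylene end. C2-C3 drops to a single bond, and C5-N6 is drawn as a double bond on the product side.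

The product is a neutral five-membered ring of C2, C5, N6, N1 and C3, with no formal charges left. C2 is now a quaternary ring carbon holding the trimethylsilyl group and the methyl group, and it is drawn with a defined configuration. C3 is a ring methylene, and C5 and N1 each still bear their hydrogen.

Gas phase, electronic energies, barriers from the separated molecules; the geometries come from B3LYP-D3(BJ)/def2-SVP. -7.9 kcal/mol: by so much this step's barrier moves from B3LYP/def2-SVP, 12.1 kcal/mol, to B3LYP-D3(BJ)/def2-SVP, 4.2 kcal/mol. Among the 173 steps of its class computed alike the median move is -6.6 kcal/mol; between -7.9 kcal/mol and -5.7 kcal/mol lie eight of ten: this step lies at the lower edge of that span. The barrier at B3LYP/def2-SVP with the class's median added came within 1.3 kcal/mol of the barrier at B3LYP-D3(BJ)/def2-SVP in eight of ten or more of these steps: allow for as much on a next step of the class. For this step the sum is 5.5 kcal/mol and the barrier at B3LYP-D3(BJ)/def2-SVP 4.2 kcal/mol: 1.3 kcal/mol apart, within the allowance.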